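What does swapping one group on an azide nitrogen do to the barrier of its ring closure with an alkyne?

The 4-cyanophenyl member is drawn as `N#Cc1ccc([N:6]=[N+:8]=[N-:5])cc1.N#C[C:7]#[C:9]C#N>>N#Cc1ccc(-[n:6]2[n:8][n:5][c:9](C#N)[c:7]2C#N)cc1`. Two bonds form in this reaction, N6-C7 and N5-C9. The alkyne `N#CC#CC#N` is common to both members. In the second member the azide is `C[Si](C)(C)C[N:6]=[N+:8]=[N-:5]`, with a (trimethylsilyl)methyl group where the 4-cyanophenyl group stood.

Where does the change sit relative to the reacting atoms? The group stands directly on N6, one of the two azide atoms that takes a new bond. N5, at the other end of the azide, takes the second new bond and carries no group in either member.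

How high is the barrier in each member? What follows is electronic energy at ωB97M-V/def2-TZVP on geometries from B3LYP-D3(BJ)/def2-SVP in the gas phase, with each barrier counted from the separated molecules, wherever nothing else is named. In the calculation, going from the 4-cyanophenyl member to the (trimethylsilyl)methyl member lowers the barrier in electronic energy above the separated molecules at ωB97M-V/def2-TZVP//B3LYP-D3(BJ)/def2-SVP in the gas phase by 5.7 kcal/mol, from 18.1 kcal/mol to 12.4 kcal/mol.

What do the two new bonds look like at each transition state? By bond order is meant the Wiberg bond order in the IAO basis, by charge the IAO charge, at B3LYP-D3(BJ)/def2-SVP. Take N6-C7, the bond at the atom that carries the group. N6-C7 at the transition state of the (trimethylsilyl)methyl member, 2.07 Å, is shorter than that bond at the transition state of the 4-cyanophenyl member, 2.14 Å. Then comes N5-C9, at the other end of the azide. N5-C9 at the transition state of the (trimethylsilyl)methyl member, 2.26 Å, is longer than that bond at the transition state of the 4-cyanophenyl member, 2.14 Å.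

How evenly do the two bonds form within each member? N6-C7 at the transition state of the 4-cyanophenyl member, 2.14 Å, and N5-C9, 2.14 Å, are about the same, and at the transition state of the 4-cyanophenyl member, N6-C7 and N5-C9 are about equally far along. In the second member, N5-C9 at the transition state of the (trimethylsilyl)methyl member, 2.26 Å, is longer than N6-C7, 2.07 Å. As for the position of the saddle point on the path, the transition state is early in both members.

What charge sits on the reacting atoms? N5 bears the negative formal charge in the drawn azide. The charge on N5 at the transition state of the (trimethylsilyl)methyl member, -0.14 e, is more negative than that at the transition state of the 4-cyanophenyl member, -0.10 e. For the remaining reacting atoms, the two members are about the same in the charge on N6, the charge on C7 and the charge on C9, all at the transition state.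

Where does the step end? Both members arrive at a triazole ring, in the second member `C[Si](C)(C)Cn1nnc(C#N)c1C#N`. The reaction energy in electronic energy between the separate, relaxed molecules of the two sides at ωB97M-V/def2-TZVP//B3LYP-D3(BJ)/def2-SVP in the gas phase for the 4-cyanophenyl member, -68.4 kcal/mol, is higher than that for the (trimethylsilyl)methyl member, -79.8 kcal/mol.

Does the N6-C7 distance at the transition state go along with the barrier here?

In this pair the lower barrier in electronic energy above the separated molecules at ωB97M-V/def2-TZVP//B3LYP-D3(BJ)/def2-SVP in the gas phase goes with the shorter N6-C7 distance at the transition state.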